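How does this azide join this alkene, and how high is the barrier on the way?

Good question, and we can begin with the drawing alone: `Clc1ccc([N:3]=[N+:4]=[N-:5])cc1.C[C:1](C=O)=[CH2:8]>>C[C@:1]1(C=O)[N:5]=[N:4][N:3](c2ccc(Cl)cc2)[CH2:8]1`. Take the azide: N3 carries the chlorophenyl ring, N4 stands in the middle of the three-nitrogen chain and bears a formal plus charge, and N5 is the terminal atom with a formal minus charge. Now the alkene: C1 carries a methyl group and the carbonyl group, and C8 is a bare methylene end. So one end of the double bond C8-C1 bears both substituents and the other end bears only hydrogens.

In the product, N3 is bonded to C8 and N5 is bonded to C1, so a ring of five atoms closes, made of C1, C8, N3, N4 and N5. Two bonds form, N3-C8 and N5-C1. C8-C1 drops to a single bond, and N3-N4 drops to a single bond too. The azide and the product are both drawn with a double bond between N4 and N5. The chlorophenyl ring stays on N3, and the methyl and carbonyl groups stay on C1, which now has four different neighbours.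

As drawn, from left to right, this step is a 1,3-dipolar cycloaddition of an azide to an alkene.

For everything computed from here on, the level is B3LYP-D3(BJ)/def2-SVP in the gas phase, the energies are given in electronic energy and a barrier is counted from the complex of the two partners, unless something else is named. For the bonds, bond orders are Wiberg bond orders in the IAO basis and charges are IAO charges.

Keep your eye on the two pairs of atoms that must join, N3 with C8 and N5 with C1: at 4% of the stretch of the path in which the bonds change, the electronic energy at B3LYP-D3(BJ)/def2-SVP in the gas phase is 10.1 kcal/mol above the complex of the two partners, with N3-C8 at 2.45 Å (bond order 0.08), N5-C1 at 2.70 Å (0.04).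

Where does the transition state lie? The transition state is reached at 43% of the stretch of the path in which the bonds change. How far have the bond changes come there? Judged by how far the bond changes have come at the transition state, 35% on average (under 40% early, over 60% late), the transition state is early; the per cent of the stretch says where it lies on the way, which is another measure. How high is it? The climb comes out as an 18.3 kcal/mol barrier at B3LYP-D3(BJ)/def2-SVP in the gas phase, in electronic energy, above the complex of the two partners. Beside it stands a 22.1 kcal/mol barrier at ωB97M-V/def2-TZVP//B3LYP-D3(BJ)/def2-SVP in the gas phase, in electronic energy, above the complex of the two partners.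

In the transition state the reacting atoms form a ring of five atoms. Its shape is s-cis: the carbonyl group on C1 has its oxygen on the same side of its bond to C1 as the double bond C8-C1. Along the path the bonds change in one stage.

Then look again at N3-C8 and N5-C1: at 74% of the stretch of the path in which the bonds change, the electronic energy at B3LYP-D3(BJ)/def2-SVP in the gas phase is 5.5 kcal/mol above the complex of the two partners, with N3-C8 at 1.69 Å (bond order 0.79), N5-C1 at 1.94 Å (0.64). From the point at 74% of that stretch the energy has 25.2 kcal/mol yet to fall to the minimum at the product end of the path. The step has a reaction energy of -19.7 kcal/mol at B3LYP-D3(BJ)/def2-SVP in the gas phase, in electronic energy, between the minima at the two ends of the path.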